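`N#Cc1cccc([C@:5]2(c3ccccc3)[CH2:4][C:3](=O)[O:9]2)c1`

C5 carries two aryl rings, a phenyl and a meta-cyanophenyl, and is bonded to the ring oxygen O9. Next to it, C4 is a plain methylene that links C5 to the carbonyl carbon C3. The reactant holds a four-membered lactone ring. The step as drawn is `N#Cc1cccc([C@:5]2(c3ccccc3)[CH2:4][C:3](=O)[O:9]2)c1>>N#Cc1cccc([C:5](c2ccccc2)=[CH2:4])c1.O=[C:3]=[O:9]`. C4-C3 and C5-O9 break, while C4-C5 and O9-C3 each rise to a double bond. The step drawn here, read from left to right, is a loss of carbon dioxide from a beta-lactone ([2+2] cycloreversion to an alkene).

From the structures alone, one would expect an asynchronous transition state. The forecaster reasoned that the carbon-oxygen bond would be stretched well ahead of the carbon-carbon bond. It reasoned that this would put partial positive charge on C5. Both aryl rings should stabilise that charge by conjugation and should lower the barrier. The meta cyano group should counteract this slightly. The forecaster thought that the methylene C4 would offer nothing special. For the energy of the whole step, the forecaster reasoned that three things would drive it: opening the ring, forming linear carbon dioxide and conjugating the new alkene with the two rings. It reasoned that the sacrifice of a carbon-oxygen and a carbon-carbon single bond would work against them.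

Unless something else is named, an energy here is an electronic energy at ωB97M-V/def2-TZVP on geometries from B3LYP-D3(BJ)/def2-SVP in the gas phase, and a barrier is counted from the reactant at its lowest located minimum. The calculation gives the step a 36.0 kcal/mol barrier in electronic energy above the reactant at its lowest located minimum at ωB97M-V/def2-TZVP//B3LYP-D3(BJ)/def2-SVP in the gas phase. The blind forecast of 30.0 kcal/mol for the barrier in electronic energy above the reactant at its lowest located minimum at ωB97M-V/def2-TZVP//B3LYP-D3(BJ)/def2-SVP in the gas phase was 6.0 kcal/mol too low.

That figure is a bare electronic energy, and other kinds of energy can be quoted for the same saddle point. Zero-point energy enters first, with a 34.0 kcal/mol barrier in electronic energy with zero-point energy above the reactant at its lowest located minimum at ωB97M-V/def2-TZVP//B3LYP-D3(BJ)/def2-SVP in the gas phase. The enthalpy of activation is the difference in enthalpy between the saddle point and the reactant, which adds thermal energy and a pressure-volume term to the electronic and zero-point energy. The climb in this kind of energy comes out as a 34.3 kcal/mol barrier in enthalpy above the reactant at its lowest located minimum at ωB97M-V/def2-TZVP//B3LYP-D3(BJ)/def2-SVP in the gas phase. Next stands a 34.2 kcal/mol barrier in free energy (harmonic, 1 atm) above the reactant at its lowest located minimum at ωB97M-V/def2-TZVP//B3LYP-D3(BJ)/def2-SVP in the gas phase. The treatment of the low modes brings a 33.9 kcal/mol barrier in free energy (low modes after Grimme, 1 atm) above the reactant at its lowest located minimum at ωB97M-V/def2-TZVP//B3LYP-D3(BJ)/def2-SVP in the gas phase. The standard state is the remaining choice, with a 34.2 kcal/mol barrier in free energy (harmonic, 1 M) above the reactant at its lowest located minimum at ωB97M-V/def2-TZVP//B3LYP-D3(BJ)/def2-SVP in the gas phase and a 33.9 kcal/mol barrier in free energy (low modes after Grimme, 1 M) above the reactant at its lowest located minimum at ωB97M-V/def2-TZVP//B3LYP-D3(BJ)/def2-SVP in the gas phase.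

The geometries can also stay fixed while the method changes. With the saddle point and the minima on both sides kept as optimised at B3LYP-D3(BJ)/def2-SVP, the barrier in electronic energy above the reactant at its lowest located minimum in the gas phase comes to 28.5 kcal/mol at B3LYP-D3(BJ)/def2-SVP, 35.9 kcal/mol at M06-2X/def2-TZVP, 33.6 kcal/mol at ωB97X-D/6-311+G(d,p), 34.4 kcal/mol at ωB97X-D/def2-TZVP and 36.0 kcal/mol at ωB97M-V/def2-TZVP. Going from B3LYP-D3(BJ)/def2-SVP to M06-2X/def2-TZVP//B3LYP-D3(BJ)/def2-SVP, in electronic energy in the gas phase, raises the barrier, counted from the reactant at its lowest located minimum, by 7.4 kcal/mol. In the same comparison, going from B3LYP-D3(BJ)/def2-SVP to ωB97X-D/6-311+G(d,p)//B3LYP-D3(BJ)/def2-SVP, in electronic energy in the gas phase, raises the barrier, counted from the reactant at its lowest located minimum, by 5.2 kcal/mol. Likewise, going from B3LYP-D3(BJ)/def2-SVP to ωB97X-D/def2-TZVP//B3LYP-D3(BJ)/def2-SVP, in electronic energy in the gas phase, raises the barrier, counted from the reactant at its lowest located minimum, by 5.9 kcal/mol.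

The step ends with a -14.9 kcal/mol reaction energy in electronic energy between the minima at the two ends of the path at ωB97M-V/def2-TZVP//B3LYP-D3(BJ)/def2-SVP in the gas phase. The same path has a -17.9 kcal/mol reaction energy in electronic energy between the minima at the two ends of the path at B3LYP-D3(BJ)/def2-SVP in the gas phase. The products apart give a -10.9 kcal/mol reaction energy in electronic energy between the separate, relaxed molecules of the two sides at ωB97M-V/def2-TZVP//B3LYP-D3(BJ)/def2-SVP in the gas phase. The blind forecast of -14.0 kcal/mol for the reaction energy in electronic energy between the separate, relaxed molecules of the two sides at ωB97M-V/def2-TZVP//B3LYP-D3(BJ)/def2-SVP in the gas phase was 3.1 kcal/mol too low.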